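At the reactant end of the path stands `[C-:9]#[N+:7][c:8]1ccc(C#N)cc1`, and the honest place to begin is with what the drawing alone can vouch for. The ring has six carbon atoms and carries two groups in para positions, a cyano group and an isocyano group. In the isocyano group the ring carbon C8 is bound to N7, which bears a formal positive charge, and N7 is triply bound to the terminal carbon C9, which bears a formal negative charge. At the product end stands `N#Cc1cc[c:8]([C:9]#[N:7])cc1`, with two cyano groups on the ring. Setting the two drawings side by side gives the bookkeeping of the step: C8-C9 forms and C8-N7 breaks. N7 and C9 stay joined at both ends of the path, so the same two atoms hang on C8 in the reverse sequence.

The drawings settle nothing beyond that. What has to be known? Does an intermediate lie between the two ends, or a single saddle point? Where on the path does the transition state lie, and how high is it? Do the two bonds change together or one after the other?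

Each answer needs a stated yardstick. What follows is electronic energy at B3LYP-D3(BJ)/def2-SVP in the gas phase wherever nothing else is named, with each barrier counted from the minimum at the reactant end of the path. For the bonds, bond orders are Wiberg bond orders in the IAO basis and charges are IAO charges.

The atoms to look at on the climb are C8, C9 and N7. How far does C8 stand from each of the two atoms of the group, and what energy goes with that arrangement? In the calculation, at 24% of the stretch of the path in which the bonds change the electronic energy at B3LYP-D3(BJ)/def2-SVP in the gas phase is 30.5 kcal/mol above the minimum at the reactant end of the path, with C8-C9 at 2.04 Å (bond order 0.18), C8-N7 at 1.48 Å (0.88).

Can one structure speak for the two bonds over the whole stretch? A sceptic wants a measure for each bond on its own, and the place where each reaches the middle of its change is such a measure. C8-C9 reaches half of its change at 53% of the stretch of the path in which the bonds change, and C8-N7 reaches half of its change at 56% of that stretch.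

Now the top of the climb: where is it? The transition state lies at 62% of that stretch, and judged by how far the bond changes have come, the transition state is central.

How much energy does that saddle point demand? The calculation arrives at a barrier in electronic energy above the minimum at the reactant end of the path at B3LYP-D3(BJ)/def2-SVP in the gas phase that comes to 42.4 kcal/mol. Beside it stands a barrier in electronic energy above the minimum at the reactant end of the path at ωB97M-V/def2-TZVP//B3LYP-D3(BJ)/def2-SVP in the gas phase that comes to 37.4 kcal/mol.

The same pair of bonds needs checking beyond the top. What do C8 and N7 still share there, and how close does C9 stand to C8? On this side of the saddle point, at 75% of the stretch of the path in which the bonds change the electronic energy at B3LYP-D3(BJ)/def2-SVP in the gas phase is 39.5 kcal/mol above the minimum at the reactant end of the path, with C8-C9 at 1.57 Å (bond order 0.83), C8-N7 at 1.93 Å (0.27).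

One question remains open, that of an intermediate between the two ends. The path runs in one stage.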